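`F/[CH:2]=[CH:5]/[CH:1]=[CH2:8].N#C/[CH:6]=[CH:9]/C#N`

Six atoms carry every change in this step, and at the saddle point they form a ring of six atoms: C8, C1, C5 and C2 from the diene `C=C/C=C/F`, C6 and C9 from its partner `N#C/C=C/C#N`. With labels, the whole step is `F/[CH:2]=[CH:5]/[CH:1]=[CH2:8].N#C/[CH:6]=[CH:9]/C#N>>N#C[C@@H:6]1[CH2:8][CH:1]=[CH:5][C@H:2](F)[C@H:9]1C#N`.

What can be read from the drawn structures alone? C2 bears the fluorine. C6 and C9 each bear a cyano group. C8-C6 forms and C2-C9 forms, which joins the two molecules into the product `N#C[C@H:9]1[C@H:6](C#N)[CH2:8][CH:1]=[CH:5][C@@H:2]1F`. Inside the diene, C8-C1 drops to a single bond and C5-C2 drops to a single bond, while C1-C5 rises to a double bond. In the partner, C6-C9 drops to a single bond.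

The drawing says nothing about height. Before any energy can be quoted, a sceptic has to ask what kind of energy it is, and from where it is counted. Here energies are given in electronic energy at B3LYP-D3(BJ)/def2-SVP in the gas phase, unless something else is named, and a barrier is counted from the separated molecules. The saddle point and the minima on both sides were optimised at B3LYP-D3(BJ)/def2-SVP, and every other level is a single point on those structures.

How high is the barrier at each of the levels in turn? According to the calculation, the barrier in electronic energy above the separated molecules in the gas phase, always with the saddle point and the minima on both sides as optimised at B3LYP-D3(BJ)/def2-SVP, comes to 10.8 kcal/mol at B3LYP-D3(BJ)/def2-SVP, 12.3 kcal/mol at M06-2X/6-31G(d) and 16.4 kcal/mol at ωB97M-V/def2-TZVP.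

And what lies on the far side of the saddle point? The geometry's own level yields a reaction energy in electronic energy between the separate, relaxed molecules of the two sides at B3LYP-D3(BJ)/def2-SVP in the gas phase that comes to -42.8 kcal/mol. The next level returns a reaction energy in electronic energy between the separate, relaxed molecules of the two sides at M06-2X/6-31G(d)//B3LYP-D3(BJ)/def2-SVP in the gas phase that comes to -49.9 kcal/mol. The third level comes out with a reaction energy in electronic energy between the separate, relaxed molecules of the two sides at ωB97M-V/def2-TZVP//B3LYP-D3(BJ)/def2-SVP in the gas phase that comes to -46.8 kcal/mol.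

One question remains for anyone who meets a barrier for this step quoted with a level's name attached: what separates that number from the one at the geometry's own level? For the second level, going from B3LYP-D3(BJ)/def2-SVP to M06-2X/6-31G(d)//B3LYP-D3(BJ)/def2-SVP, in electronic energy in the gas phase, raises the barrier, counted from the separated molecules, by 1.4 kcal/mol. For the third level, going from B3LYP-D3(BJ)/def2-SVP to ωB97M-V/def2-TZVP//B3LYP-D3(BJ)/def2-SVP, in electronic energy in the gas phase, raises the barrier, counted from the separated molecules, by 5.6 kcal/mol.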